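Read as drawn, `C[S@:8](=[O:7])[C:5]1(C#N)CCC[CH2:6]1>>C[S:8][OH:7].N#C[C:5]1=[CH:6]CCC1` has two groups on C5: a cyano group and a sulfinyl group, whose sulfur S8 bears a methyl group and the oxygen O7. Next to C5 in the ring stands C6, a methylene carbon with H6 as one of its two hydrogens.

The step drawn here, read from left to right, is a sulfoxide syn elimination.

What is each molecule? The left side holds one, `C[S@:8](=[O:7])[C:5]1(C#N)CCC[CH2:6]1`, a saturated carbocycle with five ring atoms. The right side holds two. One is `CSO`, methanesulfenic acid, with a methyl group on sulfur and a hydroxyl group on the same sulfur. The other is `N#C[C:5]1=[CH:6]CCC1`, a cyclopentene whose alkene carbon C5 carries the cyano group.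

Which bonds are new, and which are gone? H6-O7 is the new bond, as H6 passes from C6 to O7. H6-C6 breaks, and C5-S8 is lost as well. C6-C5 rises to a double bond.

What does the drawing show at the remaining reacting atoms? The sulfur-oxygen link is drawn double on the left and single on the right. S8 is drawn as a stereocentre on the left and as a two-coordinate sulfur on the right. C6 carries one hydrogen in the alkene.

All energies are electronic energies in the gas phase; each reaction energy is taken between the separate, relaxed molecules of the two sides; the two levels differ in how the energy is computed, not in the structures: the geometries are those of B3LYP-D3(BJ)/def2-SVP.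

For this step the calculation gives a reaction energy of 12.9 kcal/mol at M06-2X/def2-TZVP and of 15.0 kcal/mol at ωB97M-V/def2-TZVP; that is a shift of +2.1 kcal/mol.

Among the 121 steps counted for this class, the shift has its median at +1.9 kcal/mol; +1.5 kcal/mol to +2.4 kcal/mol holds eight of ten; this step, one of those counted, lies inside that span.

With a further step of this class in hand, add 1.9 kcal/mol to its reaction energy at M06-2X/def2-TZVP to estimate the one at ωB97M-V/def2-TZVP; 0.5 kcal/mol is the margin, as far as that span reaches from the median; such a margin covers the move from one level to the other and says nothing of the error left at the second.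

Worked on this step, 12.9 kcal/mol plus 1.9 kcal/mol makes 14.8 kcal/mol, where ωB97M-V/def2-TZVP gives 15.0 kcal/mol; the difference, 0.2 kcal/mol, is inside the margin; if the 1.9 kcal/mol is left out, the gap comes to 2.1 kcal/mol.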